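Start with the groups on the reacting atoms, straight off the drawing: `[CH2:3]=[S+:5][O-:1].COC(=O)[CH:7]=[CH2:6]>>COC(=O)[C@@H:7]1[O:1][S:5][CH2:3][CH2:6]1`. The left partner has three heavy atoms in a row: C3, then S5, then O1. C3 is a methylene end, with two hydrogens and nothing else on it, and it is double-bonded to S5. S5 carries a formal plus and O1 a formal minus, and S5-O1 is drawn as a single bond. S5 bears no further group, and neither does O1.

The other partner is an alkene. C6 is its methylene end, with two hydrogens and no other group. C7 bears one hydrogen and the ester group, a methyl ester whose carbonyl carbon is joined directly to C7. No bond inside the ester group changes in this step.

Which atom pairs with which? The product says it: C3 is bonded to C6, and O1 is bonded to C7. So the two methylene ends are joined to each other, and the ester-bearing carbon carries the oxygen. Walking round the product as drawn gives C7, O1, S5, C3, C6 and back to C7: a ring of five atoms, with one sulfur, one oxygen and three carbons. C7 now holds the ester group, O1, C6 and one hydrogen, and it is drawn as a stereocentre. The formal charges on S5 and O1 are gone.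

Bond bookkeeping: two bonds form, C3-C6 and O1-C7. C3-S5 drops to a single bond, and C6-C7 drops to a single bond. All of this belongs to one step with one saddle point. The transition state is exo, with the ester carbonyl group s-cis to the C6-C7 double bond, and the reacting atoms form a ring of five atoms there.

No structure was relaxed in a solvent: each number there rests on single points at the gas-phase geometries and is set against the gas phase; energies are electronic, at B3LYP-D3(BJ)/def2-SVP, the barrier counted from the complex of the two partners; 0.5 kcal/mol or less counts as about the same. The calculation gives a barrier of 14.6 kcal/mol in the gas phase. The conductor-like model lowers the barrier by 0.8 kcal/mol in acetonitrile and lowers it by 0.4 kcal/mol in toluene: the second counts as about the same as in the gas phase. SMD lowers the barrier by 2.1 kcal/mol in acetonitrile and lowers it by 1.6 kcal/mol in toluene. In the product the ester group sits on C7, the ring carbon joined to O1. Between the conductor-like model and SMD the barrier differs most for acetonitrile: by 1.3 kcal/mol, SMD's being the lower. By charge is meant the IAO charge. The labelled atoms are O1, S5 and C3 of the three-atom unit and C6 and C7 of the alkene; C3-C6 and O1-C7 form at them, C3-S5 and C6-C7 drop to single bonds, and S5-O1 is drawn single on both sides. The labelled atoms bear 0.40 e less charge, whatever its sign, at the transition state than at the reactant end of the path. In every 100 steps computed alike whose labelled atoms bear over 0.10 e less charge, signs aside, at the transition state, acetonitrile in the conductor-like model lowers the barrier in 31, raises it in 33 and leaves it about the same in 36: this step belongs to the 31 with the lower barrier; in SMD acetonitrile lowers this step's barrier. On the same geometries the more reliable ωB97M-V/def2-TZVP gives this step a gas-phase barrier of 22.8 kcal/mol.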